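Which bond has to be made and which has to be broken in `CC(=O)OCc1ccc([N:5]2[CH2:6][C:8]2(C#N)C#N)cc1>>CC(=O)OCc1ccc([N+:5](=[CH2:6])[C-:8](C#N)C#N)cc1`: C8-C6, N5-C6, or both? As drawn, from left to right, this step is a ring opening of an aziridine to an azomethine ylide.

What happens to each of these bonds? C8-C6 breaks. N5-C6 rises to a double bond. Nitrogen N5 and carbon C8 stay joined by a single bond on both sides of the arrow, and no new sigma framework closes between separate atoms.

What is the reactant? It is a three-membered ring of one nitrogen and two carbons: N5, C6 and C8. The molecule is neutral, and no atom in it bears a formal charge.

What sits on the ring atoms? N5 bears a benzene ring in addition to its two ring bonds. Para to N5, that benzene ring carries a methylene group, and this methylene group is bonded to the oxygen of an acetate ester. C6 is a methylene carbon, with two hydrogens and no other substituent. C8 bears two cyano groups and no hydrogen.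

What is new in the product? The three-membered ring is gone, and an open chain runs from C6 through N5 to C8. C6 is now a terminal methylene end, doubly bonded to N5. N5 bears a formal positive charge and keeps its benzene ring. C8 bears a formal negative charge and keeps both cyano groups. The molecule as a whole remains neutral.

What do the acetate ester and the benzene ring do in the drawn change? Both are drawn alike on the two sides of the arrow.

Gas phase, electronic energies, barriers from the reactant at its lowest located minimum; the geometries come from B3LYP-D3(BJ)/def2-SVP. +8.1 kcal/mol: by so much this step's barrier moves from B3LYP-D3(BJ)/def2-SVP, 24.4 kcal/mol, to ωB97M-V/def2-TZVP, 32.5 kcal/mol. Over 57 steps of the class, computed alike, that change has a median of +8.1 kcal/mol; its middle eight tenths run from +7.3 kcal/mol to +8.3 kcal/mol: this step lies inside that span. What to allow for on a next step of this class computed alike: 0.8 kcal/mol around the barrier at B3LYP-D3(BJ)/def2-SVP with the class's median added, as in eight of ten or more of these steps. On this step itself 24.4 kcal/mol with the median added gives 32.5 kcal/mol, 0.0 kcal/mol from the 32.5 kcal/mol at ωB97M-V/def2-TZVP: within that allowance.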